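`C[B:8](c1ccccc1F)[CH2:6][C:5]#[N:7]`

Boron B8 holds three carbon neighbours: a methyl group, an ortho-fluorophenyl ring and the methylene carbon C6. The fluorine stands on the ring carbon next to the one bound to boron. C6 carries two hydrogens and links boron to the cyano group, whose carbon is C5 and whose nitrogen is N7. N7 is bound to C5 alone. The reaction as drawn is `C[B:8](c1ccccc1F)[CH2:6][C:5]#[N:7]>>C[B:8](c1ccccc1F)[N:7]=[C:5]=[CH2:6]`. The step drawn here, read from left to right, is a 1,3 shift of boron from carbon to nitrogen in alpha-boryl nitriles. Read across the arrow, B8-N7 forms and B8-C6 breaks. C6-C5 rises to a double bond, and C5-N7, triple on the left, is drawn double on the right. Boron keeps its methyl group and its ring, and C6 becomes a methylene end.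

From these structures, the forecaster reasoned that boron would have to swing toward the lone pair on N7 while B8-C6 stretched. It pictured boron bridging C6 and N7 at the transition state. Bending the nitrile should cost energy, and the forecaster reasoned that this cost would feed the barrier. The forecaster reasoned that boron would migrate as a single unit across a short bridge, so B8-C6 and B8-N7 should change in a coupled way. The transition state should lie at the midpoint of the path. The path should run in one smooth stage, and no intermediate should appear along it.

For the energies that come next, the level is B3LYP-D3(BJ)/def2-SVP in the gas phase, the energies are given in electronic energy and a barrier is counted from the minimum at the reactant end of the path, unless something else is named. Bond orders are Wiberg bond orders in the IAO basis. Consider B8 and its two partners, N7 and C6. 25% of the way along the stretch of the path in which the bonds change, the electronic energy at B3LYP-D3(BJ)/def2-SVP in the gas phase lies 17.2 kcal/mol above the minimum at the reactant end of the path; B8-N7 measures 2.18 Å (bond order 0.24), B8-C6 measures 1.65 Å (0.81).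

Where does the transition state lie? The transition state comes at 49% of the stretch of the path in which the bonds change. The blind forecast that the transition state would be central holds: early or late is judged here by the bond orders: on average the two forming and breaking bonds have come 56% of their way at the transition state (early under 40%, late over 60%), which makes it central; the place on the way, in per cent of the stretch, is a second measure.

How high does it stand? The calculation gives a 26.0 kcal/mol barrier in electronic energy above the minimum at the reactant end of the path at ωB97M-V/def2-TZVP//B3LYP-D3(BJ)/def2-SVP in the gas phase. The path's own figure is a 26.3 kcal/mol barrier in electronic energy above the minimum at the reactant end of the path at B3LYP-D3(BJ)/def2-SVP in the gas phase. The blind forecast of 27.0 kcal/mol for the barrier in electronic energy above the minimum at the reactant end of the path at B3LYP-D3(BJ)/def2-SVP in the gas phase proved 0.7 kcal/mol too high, which counts as a hit.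

At which points of the stretch do B8-N7 and B8-C6 reach the middle of their change? B8-N7 is half changed at 50% of the stretch of the path in which the bonds change, and B8-C6 is half changed at 44% of that stretch. The sequence of the two bonds: the blind forecast that the two bonds would change together along the path has the numbers leaning against it: they put B8-C6 ahead, though not by enough on every measure for a firm call. As for the profile, the forecast that the path would run in one stage holds: the path has a single stage.

Turn again to B8-N7 and B8-C6. 50% of the way along the stretch of the path in which the bonds change, the electronic energy at B3LYP-D3(BJ)/def2-SVP in the gas phase lies 26.3 kcal/mol above the minimum at the reactant end of the path; B8-N7 measures 1.68 Å (bond order 0.63), B8-C6 measures 2.11 Å (0.41). From the point at 50% of that stretch the energy has 33.8 kcal/mol yet to fall to the minimum at the product end of the path. The calculation finds a -7.5 kcal/mol reaction energy in electronic energy between the minima at the two ends of the path at B3LYP-D3(BJ)/def2-SVP in the gas phase. On the same geometries the more reliable ωB97M-V/def2-TZVP gives this step a reaction energy of -0.4 kcal/mol.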